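Notes to self on the transfer of two hydrogens from `[BH3-:4][NH3+:6]` to the aldehyde `[O:2]=[CH:7]C1CC1`. The bonds that change as drawn: H6-O2 forms, H4-C7 forms, H6-N6 breaks, B4-H4 breaks. The labelled reaction is `[BH3-:4][NH3+:6].C1CC1[CH:7]=[O:2]>>[BH2:4][NH2:6].C1CC1[CH2:7][OH:2]`.

Reading the drawn structures. H6 starts on N6, which carries the formal positive charge. H4 starts on B4, which carries the formal negative charge. The aldehyde has its carbonyl group C7-O2 attached to a cyclopropyl ring of three carbons, and that ring is the same on both sides of the arrow. In the products H6 ends on O2 and H4 ends on C7, giving the alcohol `[OH:2][CH2:7]C1CC1`, and C7-O2 drops to a single bond. What is left of the other partner is `BN`, drawn with neither formal charge.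

Questions to carry along the path. Does all of this happen in one go, or is there a stop on the way? Where on the path does the transition state lie? How far has each of the four bonds come there? How high is the climb?

Conventions, written down once: the bond orders are of Wiberg's kind, in the IAO basis and the charges are IAO charges; the level is B3LYP-D3(BJ)/def2-SVP in the gas phase and the energies are given in electronic energy, unless something else is named; a barrier is counted from the complex of the two partners.

On the shape of the profile, the path has a single stage. As for the top, the transition state comes at 35% of the stretch of the path in which the bonds change. The things to look at there are the two travelling hydrogens, each between the atom it leaves and the atom it goes to: at 35% of the stretch of the path in which the bonds change the electronic energy at B3LYP-D3(BJ)/def2-SVP in the gas phase is 15.7 kcal/mol above the complex of the two partners, with H6-O2 at 1.32 Å (bond order 0.33), H4-C7 at 1.41 Å (0.41), H6-N6 at 1.17 Å (0.57), B4-H4 at 1.36 Å (0.53). For the hydrogen moving from nitrogen to oxygen, H6-O2 and H6-N6 are about equally far along at the transition state. For the hydrogen moving from boron to carbon, B4-H4 and H4-C7 are about equally far along at the transition state. On the position of the saddle point, judged by how far the bond changes have come, the transition state is early.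

The climb itself comes out as a 15.7 kcal/mol barrier in electronic energy above the complex of the two partners at B3LYP-D3(BJ)/def2-SVP in the gas phase. A single-point energy on the same geometry yields an 18.1 kcal/mol barrier in electronic energy above the complex of the two partners at ωB97M-V/def2-TZVP//B3LYP-D3(BJ)/def2-SVP in the gas phase.

Where does each bond cross the midpoint of its own change? For the two bonds of H4, B4-H4 reaches half of its change at 36% of the stretch of the path in which the bonds change and H4-C7 reaches half of its change at 37% of that stretch. For the two bonds of H6, H6-O2 reaches half of its change at 39% of that stretch and H6-N6 reaches half of its change at 40% of that stretch.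

Next thing to check is the product side of the path. What remains between H6 and N6, and between H4 and B4, once the alcohol is recognisable? What do the two new bonds of the alcohol look like at that stage, and where does the energy stand against the starting complex? The calculation finds that at 74% of the stretch of the path in which the bonds change the electronic energy at B3LYP-D3(BJ)/def2-SVP in the gas phase is 2.9 kcal/mol below the complex of the two partners, with H6-O2 at 0.97 Å (bond order 0.79), H4-C7 at 1.12 Å (0.86), H6-N6 at 1.82 Å (0.09), B4-H4 at 1.84 Å (0.09).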